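Let us put the step on the board: `O=C(Nc1cccnc1)N1CCc2cc([S@:9]([CH2:3][CH:1]=[CH2:6])=[O:7])c(OC(F)(F)F)cc21>>FC(F)(F)Oc1cc2N(CCc2cc1[S:9][O:7][CH2:6][CH:1]=[CH2:3])C(Nc1cnccc1)=O`. On seeing these structures the forecaster thought the step should be easy.

We read the drawing with it. In the reactant S9 carries O7, C3 and the aryl ring, and C6-C1 is the double bond of the allyl chain. In the product O7 stands between S9 and C6, and C1-C3 is the double bond. So C6-O7 forms and C3-S9 breaks, while the S9-O7 double bond becomes a single bond. Read left to right, the step is a [2,3]-sigmatropic shift of an allyl sulfoxide.

The forecaster reasoned that the carbon-sulfur bond would be weak and well aligned with the alkene. It also thought that charge separation would not develop fully. The forecaster judged that the ortho trifluoromethoxy group would withdraw electrons and that the para urea nitrogen would donate modestly. It reasoned that these effects would partly cancel, so that the ring should change the barrier only slightly. The forecaster thought the remote pyridyl urea would act as a spectator. The forecaster guessed a single figure for the barrier.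

For the geometry, the forecaster reasoned that the breaking bond would be long to begin with. It expected sulfur's large radius to allow a long stretch of the carbon-sulfur bond at the transition state. The forming carbon-oxygen bond should stay long there beside its length in the product. The forecaster guessed one length for each of the two.

Now we turn to the calculation. The neural network potential OrbMol v2 produced energies and geometries. Barriers count from the minimum at the start of the path, in gas-phase electronic energy, if nothing else is said.

On the energy balance we have a 1.9 kcal/mol reaction energy from one end of the path to the other. For the climb itself the calculation yields a barrier that comes to 25.1 kcal/mol. The blind forecast of 21.0 kcal/mol for the barrier lies 4.1 kcal/mol under the calculated value. The path was traced from one initial conformer.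

We go to the bonds. Bond orders are of Wiberg's kind, from GFN2-xTB. The saddle point carries an S9-O7 bond order of 1.58 at the transition state, a C1-C3 bond order of 1.53 and a C6-C1 bond order of 1.42.

On the breaking bond, the reactant has C3-S9 of length 1.84 Å at the reactant end. The saddle point has a C3-S9 bond order of 0.33 at the transition state and C3-S9 measuring 2.44 Å at the transition state. The forecast of 2.35 Å for C3-S9 is 0.09 Å shorter than the calculated value.

On the forming bond, the product has C6-O7 at 1.45 Å at the path's end. The computed saddle point has a C6-O7 bond order of 0.37 at the saddle and C6-O7 measuring 1.98 Å in the transition structure. The forecast of 2.05 Å for C6-O7 is 0.07 Å longer than the calculated value. The potential was trained to match ωB97M-V with def2-TZVPD. To agree with DFT on like steps, the energy of the saddle point was lowered by three tenths of a kcal/mol.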